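The structures as drawn present a case of one substituent. The trifluoromethyl member is `FC(F)(F)[C:2]([CH:8]=[CH2:9])=[CH2:3].FC[CH:4]=[O:1]>>FC[C@H:4]1[CH2:9][CH:8]=[C:2](C(F)(F)F)[CH2:3][O:1]1`, and the bromo member is `Br[C:2]([CH:8]=[CH2:9])=[CH2:3].FC[CH:4]=[O:1]>>FC[C@H:4]1[CH2:9][CH:8]=[C:2](Br)[CH2:3][O:1]1`. Both start from the aldehyde `[O:1]=[CH:4]CF`, whose carbonyl carbon C4 bears the fluoromethyl group. Both use a diene of four carbons, C3, C2, C8 and C9, with the varied group on the inner carbon C2. That group is the one difference between the members.

In the drawing, C9-C4 forms and C3-O1 forms, closing a six-membered ring of O1, C3, C2, C8, C9 and C4. C4-O1 drops to a single bond, as do C2-C3 and C9-C8, and C8-C2 rises to a double bond. C2 takes on no new partner. It stands next to C3, one of the two atoms that receive a new bond, and C9 lies two bonds away from it.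

The forecaster reasoned that the fluorinated aldehyde would be the electron-poor partner and that the diene would supply electrons. It reasoned that the barrier should follow how well the diene tolerated the loss of electron density. The forecaster pictured C8, C2 and C3 taking on allyl-cation character, and mistakenly took the group on C2 to feel the positive charge directly, though such a cation carries its charge on the end carbons, C8 and C3, rather than on the middle carbon. On that premise it expected bromine to cost little there and perhaps even to help by lending lone-pair density. It expected the trifluoromethyl group to destabilize the transition state through strong withdrawal. The forecaster concluded that the bromo diene would have the lower barrier and that the trifluoromethyl diene would lie above it by an estimated gap.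

The setting, unless another is named: electronic energy, ωB97M-V/def2-TZVP//B3LYP-D3(BJ)/def2-SVP, the gas phase, with a barrier measured from the separated molecules. Now the ordering of the two members. The blind forecast that the bromo member would have the lower barrier does not hold: the barrier in electronic energy above the separated molecules at ωB97M-V/def2-TZVP//B3LYP-D3(BJ)/def2-SVP in the gas phase for the trifluoromethyl member, 20.6 kcal/mol, is lower than that for the bromo member, 23.3 kcal/mol. The blind forecast of 2.5 kcal/mol for the gap by which the bromo member would lie below the other, both barriers taken in electronic energy above the separated molecules at ωB97M-V/def2-TZVP//B3LYP-D3(BJ)/def2-SVP in the gas phase, came out 5.2 kcal/mol too large. Going from the bromo member to the trifluoromethyl member, the barrier in electronic energy above the separated molecules at ωB97M-V/def2-TZVP//B3LYP-D3(BJ)/def2-SVP in the gas phase of the trifluoromethyl member lies 2.7 kcal/mol below that of the bromo member.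

At the transition state of each member the reacting atoms form a ring of six atoms, and the shape is endo. Of the two new bonds, C3-O1 stands next to C2 and is the one to ask about; then comes C9-C4, at the other end of the diene. Bond orders are Wiberg bond orders in the IAO basis and charges are IAO charges, at B3LYP-D3(BJ)/def2-SVP. For these two bonds and for the four atoms at their ends, the two members are about the same in the share of its change in bond order that C9-C4 has made, the share of its change in bond order that C3-O1 has made, the charge on C9, the charge on C3, the charge on C4 and the charge on O1, all at the transition state. The transition state is central in both members.

The step ends in the rings `FC[C@H]1CC=C(C(F)(F)F)CO1` and `FC[C@H]1CC=C(Br)CO1`, and for these two products the reaction energy in electronic energy between the separate, relaxed molecules of the two sides at ωB97M-V/def2-TZVP//B3LYP-D3(BJ)/def2-SVP in the gas phase for the trifluoromethyl member, -32.2 kcal/mol, is lower than that for the bromo member, -30.9 kcal/mol. The two barriers can also be read on the geometry's own footing, where the barrier in electronic energy above the separated molecules at B3LYP-D3(BJ)/def2-SVP in the gas phase for the trifluoromethyl member, 13.9 kcal/mol, is lower than that for the bromo member, 17.0 kcal/mol.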